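Notes to self on `C[SiH:3](C)[CH2:7]/[CH:1]=[CH:4]/c1ccncc1>>C[SiH:3](C)[C@H:4](c1ccncc1)[CH:1]=[CH2:7]`. Si3-C4 has to form and Si3-C7 has to break. So the silicon leaves the methylene end C7 and lands on C4, the carbon that carries the pyridine ring. On both sides Si3 carries two methyl groups and one hydrogen. The chain C7, C1, C4 stays connected, with C1 in the middle, and the double bond changes place: C7-C1 rises to a double bond, C1-C4 drops to a single bond. In the reactant C4 is a doubly bonded carbon joined directly to the ring. In the product C4 is a saturated carbon with four different partners (hydrogen, silicon, the ring and C1), and the drawing gives it one configuration, while C7 ends up as a terminal methylene. The pyridine ring, six atoms with one nitrogen, is drawn alike on both sides, and none of its bonds has to form or break. The drawn change amounts to one silicon-carbon bond traded for another.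

The step drawn here, read from left to right, is a 1,3-silyl shift of an allylsilane.

The saddle point and the minima on both sides were optimised at B3LYP-D3(BJ)/def2-SVP in the gas phase. Every other level here is a single point on those structures. What does it cost to get from the reactant to the saddle point? Where does the product end up relative to the reactant? And how far do those numbers differ from level to level? Keep each number with the name of its level in these notes.

For everything below, unless the sentence names something else, read every energy as electronic energy at B3LYP-D3(BJ)/def2-SVP in the gas phase and every barrier as measured from the reactant at its lowest located minimum. The calculation puts the climb from the reactant at a 46.8 kcal/mol barrier in electronic energy above the reactant at its lowest located minimum at B3LYP-D3(BJ)/def2-SVP in the gas phase. Across the whole step, reactant to product, there is a 5.2 kcal/mol reaction energy in electronic energy between the reactant and the product, each at its lowest located minimum at B3LYP-D3(BJ)/def2-SVP in the gas phase.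

Now the other two levels, one after another, on the same structures. What is the barrier at B3LYP/6-31G(d)? The calculation gives a 49.8 kcal/mol barrier in electronic energy above the reactant at its lowest located minimum at B3LYP/6-31G(d)//B3LYP-D3(BJ)/def2-SVP in the gas phase. Going from B3LYP-D3(BJ)/def2-SVP to B3LYP/6-31G(d)//B3LYP-D3(BJ)/def2-SVP, in electronic energy in the gas phase, raises the barrier, counted from the reactant at its lowest located minimum, by 3.0 kcal/mol. The reactant-to-product side of the step comes out as a 7.9 kcal/mol reaction energy in electronic energy between the reactant and the product, each at its lowest located minimum at B3LYP/6-31G(d)//B3LYP-D3(BJ)/def2-SVP in the gas phase.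

Next is ωB97X-D/def2-TZVP, with the same two questions. The climb stands at a 47.8 kcal/mol barrier in electronic energy above the reactant at its lowest located minimum at ωB97X-D/def2-TZVP//B3LYP-D3(BJ)/def2-SVP in the gas phase. Going from B3LYP-D3(BJ)/def2-SVP to ωB97X-D/def2-TZVP//B3LYP-D3(BJ)/def2-SVP, in electronic energy in the gas phase, moves the barrier, counted from the reactant at its lowest located minimum, by 1.0 kcal/mol: the two values count as about the same. That leaves the product side, with a 4.3 kcal/mol reaction energy in electronic energy between the reactant and the product, each at its lowest located minimum at ωB97X-D/def2-TZVP//B3LYP-D3(BJ)/def2-SVP in the gas phase.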